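I start with the drawing. The step as drawn is `C1CC1[C:7]#[N+:9][CH2-:6].C/[N:5]=[CH:3]/CC(F)(F)F>>C[N:5]1[CH2:6][N:9]=[C:7](C2CC2)[C@H:3]1CC(F)(F)F`. C7 carries a cyclopropyl ring and is triply bonded to N9. N9 bears the formal positive charge and links to C6. C6 is a methylene end with the formal negative charge. In the other molecule, N5 carries a methyl group and is double-bonded to C3. C3 carries one hydrogen and a methylene group that leads to a trifluoromethyl group. Two bonds form: C7-C3 and C6-N5. C3-N5 drops to a single bond, and C7-N9 drops from a triple to a double bond. The product holds a five-membered ring with two nitrogens.

The step drawn here, read from left to right, is a 1,3-dipolar cycloaddition of a nitrile ylide to an imine.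

Now my questions. How high is the saddle point? What happens to that number when I change the kind of energy? From which point do I count?

I fix the convention now: here the level is ωB97M-V/def2-TZVP//B3LYP-D3(BJ)/def2-SVP in the gas phase, energies are told in electronic energy and a barrier is measured from the separated molecules, save where something else is named. I begin with bare electronic energy, and the calculation finds a barrier of 5.6 kcal/mol above the separated molecules, in electronic energy at ωB97M-V/def2-TZVP//B3LYP-D3(BJ)/def2-SVP in the gas phase. Zero-point energy is my next stop, and there I write down a barrier of 6.9 kcal/mol above the separated molecules, in electronic energy with zero-point energy at ωB97M-V/def2-TZVP//B3LYP-D3(BJ)/def2-SVP in the gas phase. Enthalpy comes next, with a barrier of 6.5 kcal/mol above the separated molecules, in enthalpy at ωB97M-V/def2-TZVP//B3LYP-D3(BJ)/def2-SVP in the gas phase.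

Now free energy. The free energy of activation is the difference in Gibbs free energy between the saddle point and the reference state, the quantity that enters the rate constant. The harmonic treatment yields a barrier of 18.7 kcal/mol above the separated molecules, in free energy (harmonic, 1 atm) at ωB97M-V/def2-TZVP//B3LYP-D3(BJ)/def2-SVP in the gas phase. With the low modes treated after Grimme, I note a barrier of 20.1 kcal/mol above the separated molecules, in free energy (low modes after Grimme, 1 atm) at ωB97M-V/def2-TZVP//B3LYP-D3(BJ)/def2-SVP in the gas phase.

Next I switch the standard state. The harmonic count becomes a barrier of 16.8 kcal/mol above the separated molecules, in free energy (harmonic, 1 M) at ωB97M-V/def2-TZVP//B3LYP-D3(BJ)/def2-SVP in the gas phase. The Grimme count becomes a barrier of 18.2 kcal/mol above the separated molecules, in free energy (low modes after Grimme, 1 M) at ωB97M-V/def2-TZVP//B3LYP-D3(BJ)/def2-SVP in the gas phase.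

Now the starting point. Up to here I have counted from the separated molecules. The two partners also form a complex, and that gives me a second zero. In electronic energy, the computed value from there is a barrier of 10.2 kcal/mol above the complex of the two partners, in electronic energy at ωB97M-V/def2-TZVP//B3LYP-D3(BJ)/def2-SVP in the gas phase. In free energy, I take a barrier of 12.7 kcal/mol above the complex of the two partners, in free energy (harmonic, 1 atm) at ωB97M-V/def2-TZVP//B3LYP-D3(BJ)/def2-SVP in the gas phase.

Where does the step lead? It leads to `CN1CN=C(C2CC2)[C@H]1CC(F)(F)F`.

The step has a -62.0 kcal/mol reaction energy between the minima at the two ends of the path, in electronic energy at ωB97M-V/def2-TZVP//B3LYP-D3(BJ)/def2-SVP in the gas phase.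

The path has a -55.9 kcal/mol reaction energy between the minima at the two ends of the path, in electronic energy at B3LYP-D3(BJ)/def2-SVP in the gas phase.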